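`C1CC1[C:1]([CH:2]=[CH2:5])=[CH2:4].C=C[CH:3]=[O:8]`

Two bonds have to be made: C4-C3 forms between a methylene end of the diene and the aldehyde carbon, and C5-O8 forms between the other methylene end and the aldehyde oxygen. No bond breaks outright, but four bonds change in the same step. C3-O8 drops to a single bond, C4-C1 drops to a single bond, C2-C5 drops to a single bond, and C1-C2 rises to a double bond.

The diene is `[CH2:5]=[CH:2][C:1](=[CH2:4])C1CC1`, a chain of four carbons with C4 and C5 at its ends and C1 and C2 on the inside. C1 carries a cyclopropyl group and C2 carries one hydrogen. The cyclopropyl group therefore sits on the inner carbon next to C4. Its partner is acrolein, `C=C[CH:3]=[O:8]`. Here C3 is the aldehyde carbon, with one hydrogen and a vinyl group on it, and O8 is the aldehyde oxygen. The vinyl group thus stands directly on a reacting atom. The whole change, with the atoms labelled, reads `C1CC1[C:1]([CH:2]=[CH2:5])=[CH2:4].C=C[CH:3]=[O:8]>>C=C[C@@H:3]1[CH2:4][C:1](C2CC2)=[CH:2][CH2:5][O:8]1`.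

The product is `C=C[C@@H:3]1[CH2:4][C:1](C2CC2)=[CH:2][CH2:5][O:8]1`, a six-membered ring with one oxygen in it, made up of C3, C4, C1, C2, C5 and O8. C4 is now a methylene between C3 and C1, and C5 is a methylene between C2 and O8. The cyclopropyl group ends up on C1, at one end of the ring's double bond, with its three-membered ring drawn intact. The vinyl group ends up on C3, next to the ring oxygen, with its own double bond drawn intact, and C3 is drawn as a stereocentre. The transition state is endo, and its reacting atoms form a ring of six atoms.

For this reaction's class there is a card, counted over 30 reactions that we computed ourselves; as drawn, each is a hetero-Diels-Alder reaction of a diene with a heterodienophile, and each has a path that joins its two ends; all of them pair a 2-substituted open-chain diene with an aliphatic aldehyde. The level is ωB97M-V/def2-TZVP//B3LYP-D3(BJ)/def2-SVP in the gas phase, the energies are electronic, and a barrier counts from the separated molecules. From 19.1 kcal/mol to 29.4 kcal/mol run the middle eight tenths of the card's barriers; the median of all is 27.0 kcal/mol. The card's test on itself: each member is left out in turn and given the median of the others; the mean absolute error is 2.6 kcal/mol, and 60% of the estimates lie within two kcal/mol. Made without this reaction, the estimate is 27.0 kcal/mol. Its calculated barrier is 25.3 kcal/mol. That lies inside the span of the card's middle eight tenths. The estimate is 1.7 kcal/mol too high; this miss is smaller than the card's mean error, 2.6 kcal/mol. At the saddle point, C4-C3: between 2.03 Å and 2.10 Å in eight of ten of the card's reactions, 2.06 Å by the card's estimate, 2.06 Å in the calculation; C5-O8: between 1.95 Å and 2.04 Å in eight of ten of the card's reactions, 2.00 Å by the card's estimate, 1.99 Å in the calculation. By how far its bonds have changed, this is a central transition state.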